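In `c1ccc(-c2cc[c:2]([N+:9]#[C-:8])cc2)cc1>>c1ccc(-c2cc[c:2]([C:8]#[N:9])cc2)cc1` one bond has to be made, C2-C8, and one has to be broken, C2-N9.

As drawn, from left to right, this step is a rearrangement of an isocyanide to a nitrile.

What is the molecule on the left? The reactant, `[C-]#[N+]c1ccc(-c2ccccc2)cc1`, is a biphenyl: two six-membered benzene rings joined by a single bond between one ring carbon of each. One of the two rings bears an isocyano group, and that group stands para to the bond between the rings. The other ring, a phenyl group, carries no further group.

Which atoms take part? C2 is the ring carbon that bears the isocyano group. N9 is the atom of that group bonded to C2, and C8 is its terminal carbon, with N9 as its one partner. As drawn, N9 carries a formal positive charge and C8 a formal negative charge, and a triple bond joins the two.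

What stands on and next to these atoms? Besides N9, C2 is bound to two ring carbons, each of which bears a hydrogen. The phenyl group stands on the ring carbon para to C2. C8 and N9 bear no substituent of their own.

What does the right side look like? The product, `[N:9]#[C:8][c:2]1ccc(-c2ccccc2)cc1`, has the same biphenyl frame, with a cyano group at the same ring position. C2 is now bound to C8, and a triple bond joins C8 to N9. N9 is the terminal atom here, with C8 as its one partner, and neither atom bears a formal charge.

What, then, does the step change? C2-C8 forms and C2-N9 breaks, in the same step. The link between C8 and N9 stands on both sides, drawn as a triple bond in each structure. No atom enters or leaves, and both rings are drawn alike on the two sides. The two atoms of the group keep their ring position and change their order: on the left C2 holds N9 with C8 outermost, and on the right C2 holds C8 with N9 outermost.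

How far a bond has come means the share that it has made of its change in Wiberg bond order between the path's two ends; energies are electronic, at B3LYP-D3(BJ)/def2-SVP, in the gas phase, counted from the minimum at the reactant end of the path. The step has a barrier of 42.0 kcal/mol and a reaction energy of -19.4 kcal/mol. At the saddle point C2-C8 measures 1.63 Å (bond order 0.70) and C2-N9 measures 1.79 Å (bond order 0.44).

61%: so far, on the mean, the two forming and breaking bonds have come at the saddle point; over 195 steps of the class, computed alike, the median is 61%, and the middle eight tenths run from 53% to 62%: this step lies at that median. Three classes, computed alike and ordered by their median reaction energies, each with that median and, behind it, the median of how far the bonds have come at its saddle points: 223 steps of the kind a 1,3-dipolar cycloaddition of a nitrone to an alkyne: -43.3 kcal/mol, 31%; this step's own class, 195 steps: -19.3 kcal/mol, 61%; 49 steps of the kind a loss of carbon monoxide from a pyrrole-2,3-dione to an imidoylketene: +39.7 kcal/mol, 75%. In this step's class the bonds have come within 8 points of the class's median in eight of ten or more of the steps: so much to allow for on a next step of the class. At the more reliable ωB97M-V/def2-TZVP the median reaction energy for the loss of carbon monoxide from a pyrrole-2,3-dione to an imidoylketene would be about +31 kcal/mol in place of +39.7 kcal/mol.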